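Look at the two molecules before you think about any energy. The first is `CC(=O)[C:7]#[N+:1][O-:3]`. Its reacting carbon C7 carries an acetyl group on one side and is triply bonded to N1 on the other; N1 bears a formal positive charge and O3, at the end of the chain, a formal negative one. The second is `FC(F)(F)[C:6]#[CH:4]`, an alkyne. What sits on its two carbons? C6 holds the trifluoromethyl group, and C4 holds only a hydrogen.

Now read the product, `CC(=O)[c:7]1[n:1][o:3][c:6](C(F)(F)F)[cH:4]1`. It contains a ring of five atoms as drawn. Which bonds have to be made? C7-C4 forms, and O3-C6 forms. So the oxygen ends up on the carbon that bears the trifluoromethyl group, and the acetyl-bearing carbon joins the carbon with the hydrogen. Inside the partners, C7-N1 drops to a double bond and C4-C6 drops to a double bond. At the saddle point the reacting atoms form a ring of five atoms.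

You need a convention before any energy is named: energies are given in electronic energy at B3LYP-D3(BJ)/def2-SVP in the gas phase, unless something else is named, and a barrier is counted from the separated molecules. The saddle point and the minima on both sides were optimised at B3LYP-D3(BJ)/def2-SVP, and each of the other levels is a single point on those geometries.

Here are the questions you take with you. How high is the barrier of this step? And by how much does the number differ when another level is applied to the optimised structures?

Take the shifts, one level after another. In the calculation, going from B3LYP-D3(BJ)/def2-SVP to M06-2X/6-31G(d)//B3LYP-D3(BJ)/def2-SVP, in electronic energy in the gas phase, raises the barrier, counted from the separated molecules, by 2.8 kcal/mol. Keep that functional name and change the basis set: going from B3LYP-D3(BJ)/def2-SVP to M06-2X/def2-TZVP//B3LYP-D3(BJ)/def2-SVP, in electronic energy in the gas phase, raises the barrier, counted from the separated molecules, by 6.4 kcal/mol. What about the remaining level? There, going from B3LYP-D3(BJ)/def2-SVP to PBE0-D3(BJ)/def2-TZVP//B3LYP-D3(BJ)/def2-SVP, in electronic energy in the gas phase, raises the barrier, counted from the separated molecules, by 2.2 kcal/mol.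

Now the barriers themselves, in the same order of levels: with the saddle point and the minima on both sides kept as optimised at B3LYP-D3(BJ)/def2-SVP, the barrier in electronic energy above the separated molecules in the gas phase comes to 5.0 kcal/mol at B3LYP-D3(BJ)/def2-SVP, 7.8 kcal/mol at M06-2X/6-31G(d), 11.4 kcal/mol at M06-2X/def2-TZVP and 7.2 kcal/mol at PBE0-D3(BJ)/def2-TZVP.

That leaves the energy of the whole reaction. For the geometry's own level the computed result is a reaction energy of -85.7 kcal/mol in electronic energy between the separate, relaxed molecules of the two sides at B3LYP-D3(BJ)/def2-SVP in the gas phase. The next level yields a reaction energy of -94.3 kcal/mol in electronic energy between the separate, relaxed molecules of the two sides at M06-2X/6-31G(d)//B3LYP-D3(BJ)/def2-SVP in the gas phase. Then you meet a reaction energy of -86.1 kcal/mol in electronic energy between the separate, relaxed molecules of the two sides at M06-2X/def2-TZVP//B3LYP-D3(BJ)/def2-SVP in the gas phase. The list closes with a reaction energy of -89.5 kcal/mol in electronic energy between the separate, relaxed molecules of the two sides at PBE0-D3(BJ)/def2-TZVP//B3LYP-D3(BJ)/def2-SVP in the gas phase.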